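`C[N+:8](C)([CH2:6][CH3:7])[CH-:9][c:4]1cccc(Cl)c1`

The bonds at stake are H7-C9, H7-C7 and C6-N8, in the step `C[N+:8](C)([CH2:6][CH3:7])[CH-:9][c:4]1cccc(Cl)c1>>[CH2:7]=[CH2:6].C[N:8](C)[CH2:9][c:4]1cccc(Cl)c1`. H7-C9 forms, while H7-C7 and C6-N8 break. C7-C6 rises to a double bond, and the ethyl group on N8 leaves as `C=C`. The reactant `[CH3:7][CH2:6][N+:8](C)(C)[CH-:9][c:4]1cccc(Cl)c1` carries a positive charge on N8 and a negative charge on C9, and C9 is also bonded to C4 of the chlorinated ring. The amine `CN(C)Cc1cccc(Cl)c1` is neutral.

The step drawn here, read from left to right, is an alpha',beta elimination of a free ammonium ylide over five centres, the ylide carbon taking the beta hydrogen, giving an alkene and a tertiary amine.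

H7 has to pass from C7 to C9, and N8 has to let go of C6. C7 and C9 are linked through C6 and N8, so one molecule holds all the reacting atoms. How high is the barrier to this change? Which kind of energy is being quoted, and from which starting point does the count run?

As for the energies, what follows is electronic energy at ωB97M-V/def2-TZVP on geometries from B3LYP-D3(BJ)/def2-SVP in the gas phase wherever nothing else is named, with each barrier counted from the reactant at its lowest located minimum. The step faces a barrier in electronic energy above the reactant at its lowest located minimum at ωB97M-V/def2-TZVP//B3LYP-D3(BJ)/def2-SVP in the gas phase that comes to 19.6 kcal/mol.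

What becomes of that number when the bare electronic energy gives way to the other kinds? Zero-point energy comes next, and the step then has a barrier in electronic energy with zero-point energy above the reactant at its lowest located minimum at ωB97M-V/def2-TZVP//B3LYP-D3(BJ)/def2-SVP in the gas phase that comes to 16.1 kcal/mol. Enthalpy is the following kind, and here the step has a barrier in enthalpy above the reactant at its lowest located minimum at ωB97M-V/def2-TZVP//B3LYP-D3(BJ)/def2-SVP in the gas phase that comes to 15.9 kcal/mol.

The free energy of activation is the difference in free energy between the saddle point and the starting state, the quantity that enters the rate expression of transition-state theory. In this kind the step has a barrier in free energy (harmonic, 1 atm) above the reactant at its lowest located minimum at ωB97M-V/def2-TZVP//B3LYP-D3(BJ)/def2-SVP in the gas phase that comes to 16.5 kcal/mol.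

How are the low modes handled in that figure? A second treatment of them gives a barrier in free energy (low modes after Grimme, 1 atm) above the reactant at its lowest located minimum at ωB97M-V/def2-TZVP//B3LYP-D3(BJ)/def2-SVP in the gas phase that comes to 16.3 kcal/mol.

And the standard state? A second standard state brings a barrier in free energy (harmonic, 1 M) above the reactant at its lowest located minimum at ωB97M-V/def2-TZVP//B3LYP-D3(BJ)/def2-SVP in the gas phase that comes to 16.5 kcal/mol. The second treatment of the low modes, on that same standard state, gives a barrier in free energy (low modes after Grimme, 1 M) above the reactant at its lowest located minimum at ωB97M-V/def2-TZVP//B3LYP-D3(BJ)/def2-SVP in the gas phase that comes to 16.3 kcal/mol.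

From where is the barrier counted? All these figures start from the reactant at its lowest located minimum. The minimum at the reactant end of the path is a starting point of its own, and from it the step has a barrier in electronic energy above the minimum at the reactant end of the path at ωB97M-V/def2-TZVP//B3LYP-D3(BJ)/def2-SVP in the gas phase that comes to 19.7 kcal/mol.

Where does the step lead? The path ends with a reaction energy in electronic energy between the minima at the two ends of the path at ωB97M-V/def2-TZVP//B3LYP-D3(BJ)/def2-SVP in the gas phase that comes to -30.0 kcal/mol. The same path shows a reaction energy in electronic energy between the minima at the two ends of the path at B3LYP-D3(BJ)/def2-SVP in the gas phase that comes to -30.0 kcal/mol.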